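The 4-methoxyphenyl member: `COc1ccc([C:1]2=[C:9](C#N)[C:7](=[O:4])[C:10](=[O:5])[O:8]2)cc1>>COc1ccc([C:1]([C:9](C#N)=[C:7]=[O:4])=[O:8])cc1.[C-:10]#[O+:5]`. The propyl member: `CCC[C:1]1=[C:9](C#N)[C:7](=[O:4])[C:10](=[O:5])[O:8]1>>CCC[C:1]([C:9](C#N)=[C:7]=[O:4])=[O:8].[C-:10]#[O+:5]`. The pair shown is made of two reactions of a single class: from left to right as drawn, a loss of carbon monoxide from a furan-2,3-dione to an alpha-oxoketene each time.

Both reactions have on the left-hand side, as one molecule, the same five-membered ring, which bears a cyano group and two adjacent carbonyl groups. Its atoms in sequence are C1, C9, C7, C10 and O8, with O8 bonded back to C1; the cyano group stands on C9, O4 on C7 and O5 on C10, and C1 and C9 share a double bond. The right-hand side holds two molecules: carbon monoxide, made up of C10 and O5, and an open chain in which C1 carries O8, C9 joins C1 to C7, and C7 carries O4. In both the 4-methoxyphenyl member and the propyl member, two bonds are gone on the right-hand side, O8-C10 and C10-C7, so the ring is open and C10 is bonded to O5 alone. C10-O5 rises to a triple bond, O8-C1 rises to a double bond, C7-C9 rises to a double bond, and C9-C1 drops to a single bond. The one group that differs stands on C1: a 4-methoxyphenyl group in the 4-methoxyphenyl member, a propyl group in the propyl member. C1 is itself an atom whose bonds change, and the group sits on it on both sides: on a ring carbon at the left, on the carbonyl carbon of the open chain at the right.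

A reaction energy is, for both members, the difference between the separate, relaxed molecules of the two sides, left-hand side subtracted from right-hand side; two reaction energies within 1.0 kcal/mol of each other are too close to call; otherwise the more negative one is named as the lower; the four numbers rest on the structures optimised in the gas phase; the reaction energies compared are electronic ones, from the single level B3LYP-D3(BJ)/def2-SVP. In the gas phase the reaction energy of the 4-methoxyphenyl member is 28.5 kcal/mol and that of the propyl member 23.2 kcal/mol; the difference comes to 5.3 kcal/mol, and the lower value belongs to the propyl member. Taken in a conductor-like polarizable continuum model of acetonitrile, the reaction energy is 31.4 kcal/mol in the 4-methoxyphenyl member's case and 25.8 kcal/mol in the propyl member's; the two differ by 5.6 kcal/mol, with the propyl member the lower. Subtracting the 4-methoxyphenyl member's reaction energy from the propyl member's gives the energy of a formal exchange: the propyl member's reaction forwards, the 4-methoxyphenyl member's backwards. On going from the gas phase to the conductor-like model of acetonitrile the reaction energy of the 4-methoxyphenyl member shifts by +2.9 kcal/mol, the one of the propyl member by +2.6 kcal/mol: the difference goes from -5.3 kcal/mol to -5.6 kcal/mol, a change of 0.3 kcal/mol. For this class the count runs over 341 pairs, which draw on 235 reactions: by size, reaction energies shift by 1.7 kcal/mol in the median and differences change by 0.4 kcal/mol; eight in ten differences change by no more than 1.0 kcal/mol; a lower member is named in the gas phase in 196 pairs; in the conductor-like model of acetonitrile that member stays lower in 185, gives way in 1, and the call is too close in 10; this pair was itself counted. On a further pair from this class, take the difference as it stands in the gas phase and use that value in the conductor-like model of acetonitrile: eight pairs out of ten stay within 1.0 kcal/mol; the ranking is kept in 185 of 196 ranked pairs; for a single reaction energy the median shift is 1.7 kcal/mol, two times the difference's 0.4 kcal/mol or more; whether the continuum model is right in itself, these counts do not say. In this pair the difference changes by 0.3 kcal/mol, within the rule's 1.0 kcal/mol; in the gas phase as in the conductor-like model of acetonitrile, the lower reaction energy belongs to the propyl member.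

How often such an estimate holds was counted on some computed cases of the class; for further cases it may hold less often.

The gas-phase reaction energies are better taken from ωB97M-V/def2-TZVP, which on the same geometries gives +18.6 kcal/mol for the 4-methoxyphenyl member and +15.4 kcal/mol for the propyl member.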